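Start with what sits on the reacting atoms, and read it off the drawing: `c1ccc([C:3]([CH:7]=[C:2]=[O:5])=[O:8])cc1.CS[C:1]#[CH:9]>>CS[c:1]1[o:8][c:3](-c2ccccc2)[cH:7][c:2](=[O:5])[cH:9]1`. What do you see on the left? The molecule `[O:5]=[C:2]=[CH:7][C:3](=[O:8])c1ccccc1` has a chain of three carbons at its heart. C3 carries the phenyl group and the carbonyl oxygen O8. C7 stands in the middle of the chain and bears one hydrogen. C2 is the ketene carbon, doubly bonded to C7 on one side and to O5 on the other. Its partner, `[CH:9]#[C:1]SC`, is an alkyne with two different ends. C1 carries a sulfur with a methyl group on it, the methylsulfanyl group, and C9 carries a hydrogen. What stands on the right? The product, `CSc1cc(=O)cc(-c2ccccc2)o1`, is a six-membered ring with one oxygen in it. A carbonyl group sits at the ring position across from that oxygen, and the two carbons beside the ring oxygen bear the phenyl group and the methylsulfanyl group.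

As drawn, from left to right, this step is a [4+2] cycloaddition of an alpha-oxoketene with an alkyne to a 4H-pyran-4-one.

Which bonds have to change? You can find two new bonds, and both join one molecule to the other. O8-C1 forms, linking the carbonyl oxygen to the carbon that bears sulfur. C2-C9 forms, linking the ketene carbon to the alkyne carbon that bears hydrogen. Walk round the new ring and you pass C1, O8, C3, C7, C2 and C9. And the bonds that were already there? O8-C3 drops to a single bond, and O8 becomes the ring oxygen. C3-C7 rises to a double bond. C7-C2 drops to a single bond. C1-C9 goes from the triple bond of the alkyne to a double bond in the ring. What stays in place? The phenyl group remains on C3, the methylsulfanyl group on C1, a hydrogen on each of C7 and C9, and O5 on C2 as the oxygen of the ring carbonyl. No bond is lost outright in this drawing. Now you can ask the question of this text: how far along its path does the saddle point of this step lie?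

A bond's progress is the share made of its change in Wiberg bond order from end to end of the path; the energies, electronic, in the gas phase, at B3LYP-D3(BJ)/def2-SVP, count from the complex of the two partners. The barrier comes to 11.9 kcal/mol, the reaction energy to -56.4 kcal/mol. The saddle point in numbers: O8-C1 2.77 Å (bond order 0.01) and C2-C9 2.03 Å (bond order 0.35). The 102 steps of its class, computed alike, have a median of 24% for how far the two forming bonds have come at the saddle point, and eight of ten lie between 15% and 27%; here it is 17% on the mean: this step lies inside that span. Up to a reaction energy of -58.8 kcal/mol, their median, these steps make up the more downhill half, with saddle points at a median of 21%; the other half at 26%: in this class the bonds have come less far at the saddle points of the more downhill steps; this step is of the less downhill half. Three classes, computed alike and ordered by their median reaction energies, each with that median and, behind it, the median of how far the bonds have come at its saddle points: this step's class, 102 steps: -58.8 kcal/mol, 24%; a [2+2] cycloaddition of two ketenes to a cyclobutane-1,3-dione, 68 steps: -27.8 kcal/mol, 39%; a [1,7]-sigmatropic hydrogen shift, 167 steps: -1.8 kcal/mol, 49%. Over the steps of this step's class the bond in O8-C1's place is the further along at the saddle point in 0 of every 100, the one in C2-C9's place in 81; in 19 the two are level or no call can be made; in this step C2-C9 is the further along. Within 9 points of the median of this step's class: there lie eight of ten or more of its steps, and so much a next step of the class has to allow for; less far the more downhill that next step is.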